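`F[C:2][F:6].CC[C:3]#[C:5]C(=O)C(F)(F)F`

Take nothing on trust; start with what the drawing shows. C2 holds two fluorines, one of them labelled F6, and it has no other neighbour. C3 bears an ethyl group. C5 bears a carbonyl carbon, and that carbonyl carbon bears a trifluoromethyl group. C3 and C5 are joined by a triple bond.

`F[C:2][F:6].CC[C:3]#[C:5]C(=O)C(F)(F)F>>CC[C:3]1=[C:5](C(=O)C(F)(F)F)[C@:2]1(F)[F:6]`

As drawn, from left to right, this step is an addition of a singlet carbene to an alkyne (a cyclopropene forms).

Two bonds form, C2-C3 and C2-C5. The drawn product holds a ring of three atoms, with a double bond between C3 and C5.

What might one claim from these structures alone? The forecaster reasoned that the two fluorines would donate lone pairs to C2 and leave the carbene electrophilic but sluggish. It reasoned that the ketone on C5 would leave the triple bond poor in electrons, and it expected a mismatch that should raise the barrier. The forecaster expected C2 to reach C3 first, and so C2-C3 to form before C2-C5, because it mistook the ethyl side for the richer in electrons; in fact C3, β to the ketone, is the electron-poor end of the triple bond. The forecaster reasoned that an exothermic step should have an early transition state, with both new bonds still long. The path should run in one stage, because a singlet carbene and a neutral alkyne should offer no open-shell or zwitterionic species to pause at.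

Each of these claims needs testing. Unless something else is named, an energy here is an electronic energy at B3LYP-D3(BJ)/def2-SVP in the gas phase, and a barrier is counted from the complex of the two partners. Charges are IAO charges and bond orders are Wiberg bond orders in the IAO basis.

How long are C2-C3 and C2-C5 as the stretch opens? At 2% of the stretch of the path in which the bonds change the electronic energy at B3LYP-D3(BJ)/def2-SVP in the gas phase is 3.3 kcal/mol above the complex of the two partners, with C2-C3 at 2.50 Å (bond order 0.08), C2-C5 at 2.82 Å (0.07).

Where does the transition state lie? The transition state lies at 28% of the stretch of the path in which the bonds change. The blind forecast that the transition state would be early holds: judged by how far the bond changes have come at the transition state, 29% on average (under 40% early, over 60% late), the transition state is early; the per cent of the stretch says where it lies on the way, which is another measure.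

How high is the barrier at that point? The calculation gives a barrier of 12.2 kcal/mol in electronic energy above the complex of the two partners at ωB97M-V/def2-TZVP//B3LYP-D3(BJ)/def2-SVP in the gas phase. On the path's own energies it comes to a barrier of 7.0 kcal/mol in electronic energy above the complex of the two partners at B3LYP-D3(BJ)/def2-SVP in the gas phase. The blind forecast of 13.0 kcal/mol for the barrier in electronic energy above the complex of the two partners at B3LYP-D3(BJ)/def2-SVP in the gas phase was 6.0 kcal/mol too high.

Do C2-C3 and C2-C5 change together or one after the other? The blind forecast that C2-C3 would change before C2-C5 along the path holds: along the path C2-C3 changes before C2-C5. C2-C3 reaches half of its change at 35% of the stretch of the path in which the bonds change, and C2-C5 reaches half of its change at 70% of that stretch.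

Does the path pause anywhere on its way? The blind forecast that the path would run in one stage holds: along the path the bonds change in one stage.

How do C2-C3 and C2-C5 stand on the far side of the transition state? At 73% of the stretch of the path in which the bonds change the electronic energy at B3LYP-D3(BJ)/def2-SVP in the gas phase is 15.0 kcal/mol below the complex of the two partners, with C2-C3 at 1.44 Å (bond order 1.05), C2-C5 at 2.03 Å (0.53).

The point at 73% of that stretch is not the path's end: its energy stands 34.0 kcal/mol above the minimum at the product end of the path.

The step has a -49.0 kcal/mol reaction energy in electronic energy between the minima at the two ends of the path at B3LYP-D3(BJ)/def2-SVP in the gas phase.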